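`N#CC[C:7]#[N+:9][S-:4].CC[C:5](C1CC1)=[O:8]`

What else changes from member to member along with the barrier, when the one thing swapped in this reaction is the group on C7?

What do the four members share? The reaction, drawn here for the cyanomethyl member, is `N#CC[C:7]#[N+:9][S-:4].CC[C:5](C1CC1)=[O:8]>>CC[C@@:5]1(C2CC2)[S:4][N:9]=[C:7](CC#N)[O:8]1`. One partner is a chain of three atoms, C7, N9 and S4, with a triple bond between C7 and N9, a formal positive charge on N9 and a formal negative charge on S4. The other partner, `CC[C:5](=[O:8])C1CC1`, is the same ketone in every member: its carbonyl carbon C5 bears an ethyl group and a cyclopropyl group, and its oxygen is O8.

Which bonds change? Two bonds form, C7-O8 and S4-C5, and each end of the chain takes one atom of the carbonyl group: C7 goes to the oxygen, S4 to the carbon. C7-N9 drops to a double bond and O8-C5 drops to a single bond. No bond breaks and no atom leaves. The product as drawn, `CC[C@:5]1(C2CC2)[O:8][C:7](CC#N)=[N:9][S:4]1`, holds a ring of five atoms. Walking round it, one meets C5, S4, N9, C7, O8 and then C5 again. The formal charges on N9 and S4 are gone, and C5 now carries four different neighbours: the ethyl group, the cyclopropyl group, S4 and O8.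

What differs? The labels of the reacting atoms are the same in all four members, and the one change is the group on C7, the atom that takes the new bond to O8. Beside the cyanomethyl partner `N#CC[C:7]#[N+:9][S-:4]` stand the trifluoromethyl partner `FC(F)(F)[C:7]#[N+:9][S-:4]`, the difluoromethyl partner `FC(F)[C:7]#[N+:9][S-:4]` and the methyl partner `C[C:7]#[N+:9][S-:4]`. In each of them the group is joined to C7 through a carbon with four single bonds, and that carbon stays outside the ring in the product. Between the group and S4 stand C7 and N9.

How do the members group as drawn? The trifluoromethyl and difluoromethyl members form a pair: fluorine stands directly on the carbon bonded to C7, three atoms of it in the one and two in the other, where a hydrogen takes the third place. The cyanomethyl member has two hydrogens on that carbon and a cyano group as its third substituent; the nitrogen of that cyano group stands three bonds from C7. The methyl member carries three hydrogens there, and its group holds carbon and hydrogen alone. Counted by the hydrogens on that carbon, the trifluoromethyl, difluoromethyl, cyanomethyl and methyl members have none, one, two and three.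

How high, then, are the barriers for these four groups? Energies are given in electronic energy at ωB97M-V/def2-TZVP//B3LYP-D3(BJ)/def2-SVP in the gas phase, unless something else is named, and a barrier is counted from the separated molecules. In rising order of the barrier in electronic energy above the separated molecules at ωB97M-V/def2-TZVP//B3LYP-D3(BJ)/def2-SVP in the gas phase: the cyanomethyl member, 4.7 kcal/mol; the difluoromethyl member, 6.4 kcal/mol, and the trifluoromethyl member, 6.6 kcal/mol, about the same; the methyl member, 7.8 kcal/mol. The series spans a range of 3.1 kcal/mol between the lowest and the highest value of the barrier in electronic energy above the separated molecules at ωB97M-V/def2-TZVP//B3LYP-D3(BJ)/def2-SVP in the gas phase in the series. The second method in the calculation gives a range of 3.2 kcal/mol between the lowest and the highest value of the barrier in electronic energy above the separated molecules at B3LYP-D3(BJ)/def2-SVP in the gas phase in the series.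

The first quantity to set beside these barriers is the energy of the whole reaction. What does each member release on closing its ring? Forming the ring from the cyanomethyl partner and the ketone comes with a reaction energy of -42.8 kcal/mol in electronic energy between the separate, relaxed molecules of the two sides at ωB97M-V/def2-TZVP//B3LYP-D3(BJ)/def2-SVP in the gas phase for the cyanomethyl member. With the trifluoromethyl group on C7, the calculation gives a reaction energy of -43.8 kcal/mol in electronic energy between the separate, relaxed molecules of the two sides at ωB97M-V/def2-TZVP//B3LYP-D3(BJ)/def2-SVP in the gas phase for the trifluoromethyl member. The difluoromethyl partner brings a reaction energy of -42.6 kcal/mol in electronic energy between the separate, relaxed molecules of the two sides at ωB97M-V/def2-TZVP//B3LYP-D3(BJ)/def2-SVP in the gas phase for the difluoromethyl member. The methyl group on C7 goes with a reaction energy of -35.9 kcal/mol in electronic energy between the separate, relaxed molecules of the two sides at ωB97M-V/def2-TZVP//B3LYP-D3(BJ)/def2-SVP in the gas phase for the methyl member.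

Where on the path does the saddle point stand, and how much of the bond change has happened there? For this question, bond orders are Wiberg bond orders in the IAO basis, at B3LYP-D3(BJ)/def2-SVP. The transition state is early in all four members. On average the two forming bonds stand at 32% of their change in bond order at the transition state of the cyanomethyl member, and on average the two forming bonds stand at 30% of their change in bond order at the transition state of the trifluoromethyl member. On average the two forming bonds stand at 32% of their change in bond order at the transition state of the difluoromethyl member, and on average the two forming bonds stand at 35% of their change in bond order at the transition state of the methyl member.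

What about a single distance, the one between the chain and the carbonyl oxygen at the saddle point? The optimised structures have C7-O8 at 1.90 Å at the transition state of the cyanomethyl member and C7-O8 at 1.88 Å at the transition state of the trifluoromethyl member. For the other pair of partners they have C7-O8 at 1.88 Å at the transition state of the difluoromethyl member and C7-O8 at 1.92 Å at the transition state of the methyl member.

The last question is how evenly the two new bonds grow in each member, taken one member at a time. C7-O8 has made 32% of its change in bond order at the transition state of the cyanomethyl member, and S4-C5 has made 32% of its change in bond order. C7-O8 and S4-C5 are about equally far along at the transition state of the cyanomethyl member, with a synchronicity of 1.00 at the transition state of the cyanomethyl member. C7-O8 has made 33% of its change in bond order at the transition state of the trifluoromethyl member, and S4-C5 has made 26% of its change in bond order. The evenness of the two bonds comes out as a synchronicity of 0.89 at the transition state of the trifluoromethyl member. C7-O8 has made 34% of its change in bond order at the transition state of the difluoromethyl member, and S4-C5 has made 31% of its change in bond order. At the transition state of the difluoromethyl member, C7-O8 and S4-C5 are about equally far along, with a synchronicity of 0.96 at the transition state of the difluoromethyl member. C7-O8 has made 32% of its change in bond order at the transition state of the methyl member, and S4-C5 has made 38% of its change in bond order. For this partner the calculation assigns a synchronicity of 0.91 at the transition state of the methyl member.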